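In `CO[C:5]1=[CH:3][C:8](=O)[C@H:1]1C(F)F>>CO/[C:5]([CH:3]=[C:8]=O)=[CH:1]/C(F)F` a methoxy group sits on C5 and a difluoromethyl group on C1. These two carbons are neighbours in a four-membered ring. C1 also bears one hydrogen and is the one ring carbon with four single bonds, a stereocentre as drawn. C3, the other neighbour of C5, bears one hydrogen and is joined to C5 by the ring's double bond. C8 closes the ring between C3 and C1 and is the carbonyl carbon, with its oxygen outside the ring. So the starting material is a four-membered ring ketone whose double bond carries the methoxy group.

Now count the atoms on both sides of the arrow. Every atom on the left is there on the right, so one molecule rearranges and nothing comes in or leaves. The right side has no ring: it is an open chain that runs from C1 through C5 and C3 to C8. To get there, C8-C1 breaks. That is the one bond lost, and no new bond forms between atoms that were apart. The rest is a shift of double bonds along the chain: C3-C5 drops to a single bond, C5-C1 rises to a double bond, and C8-C3 rises to a double bond. C8 keeps its oxygen, and the chain end is a ketene, with double bonds from C8 to C3 and to that oxygen. The methoxy group stays on C5 and the difluoromethyl group stays on C1, and both now stand on the double bond between those two carbons. How high is the pass for this one ring opening?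

Energies are electronic, at B3LYP-D3(BJ)/def2-SVP; the barrier is counted from the minimum at the reactant end of the path; each number in a solvent rests on single points at the gas-phase geometries and is set against the gas phase; 0.5 kcal/mol or less counts as about the same. For this ring opening the calculation finds a barrier of 20.6 kcal/mol in the gas phase. Acetonitrile raises the barrier by 1.7 kcal/mol in the conductor-like model and raises it by 1.8 kcal/mol in SMD. Toluene raises the barrier by 0.9 kcal/mol in the conductor-like model and raises it by 1.1 kcal/mol in SMD. Acetonitrile leaves the barrier 0.8 kcal/mol above where toluene leaves it, both in the conductor-like model. Charges are IAO charges. The labelled atoms are C1, C3, C5 and C8, the carbons of the ring as drawn in the reactant; at them C8-C1 breaks, C8-C3 and C5-C1 rise to double bonds, and C3-C5 drops to a single bond. Signs aside, the labelled atoms bear 0.26 e more charge at the transition state than at the reactant end of the path. Of every 100 steps computed alike whose labelled atoms bear over 0.10 e more charge, signs aside, at the transition state, acetonitrile in the conductor-like model lowers the barrier in 64, leaves it about the same in 20 and raises it in 16: this step is one of the 16 with the higher barrier; in SMD acetonitrile raises this step's barrier.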